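The path starts at its reactant end, and the step as drawn is `CC(C)[N+:1](=[CH2:7])[C-:8](C#N)[C:3](C(F)(F)F)=[O:6]>>CC(C)[N:1]1[CH2:7][O:6][C:3](C(F)(F)F)=[C:8]1C#N`. In the open-chain reactant, N1 carries an isopropyl group and the formal positive charge, and it is double-bonded to the methylene carbon C7. Its other neighbour, C8, carries the formal negative charge and the cyano group. C8 is joined by a single bond to C3, which bears the trifluoromethyl group and is double-bonded to O6. The methylene carbon C7 and the carbonyl oxygen O6 therefore stand at the two ends of a chain of five atoms: C7, N1, C8, C3 and O6.

The step drawn here, read from left to right, is a ring closure of an acyl azomethine ylide to a 4-oxazoline. The product `CC(C)[N:1]1[CH2:7][O:6][C:3](C(F)(F)F)=[C:8]1C#N` holds a five-membered ring, with no formal charge left on any atom. As drawn, C7-O6 is the bond that forms and closes the ring. N1-C7 drops to a single bond. C3-O6 drops to a single bond, and C8-C3 rises to a double bond. In the drawn product, O6 bridges C7 and C3, and C7 stands between N1 and O6 as a ring methylene. N1 keeps the isopropyl group, C8 keeps the cyano group, and C3 keeps the trifluoromethyl group.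

Unless the sentence names something else, read every energy as electronic energy at B3LYP-D3(BJ)/def2-SVP in the gas phase and every barrier as measured from the minimum at the reactant end of the path. The charges are IAO charges and the bond orders are of Wiberg's kind, in the IAO basis. How high is the barrier to forming C7-O6? The calculation gives a barrier of 8.2 kcal/mol at B3LYP-D3(BJ)/def2-SVP in the gas phase, in electronic energy, above the minimum at the reactant end of the path. Beside this value stands a barrier of 6.3 kcal/mol at ωB97M-V/def2-TZVP//B3LYP-D3(BJ)/def2-SVP in the gas phase, in electronic energy, above the minimum at the reactant end of the path. Where on the path does the transition state lie? The transition state comes at 49% of the stretch of the path in which the bonds change. How far has C7-O6 come at the transition state, and is that early or late? Early or late is judged here by the bond order: the forming bond has come 37% of its way at the transition state (early under 40%, late over 60%), which makes it early; the place on the way, in per cent of the stretch, is a second measure. Along the path the bonds change in one stage.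

The atoms to look at along the path are C7 and O6. At 51% of the stretch of the path in which the bonds change, the electronic energy at B3LYP-D3(BJ)/def2-SVP in the gas phase is 8.2 kcal/mol above the minimum at the reactant end of the path, with C7-O6 at 1.96 Å (bond order 0.42). At which point of the stretch does C7-O6 pass the middle of its change? C7-O6 reaches half of its change at 60% of the stretch of the path in which the bonds change. The same pair of atoms, C7 and O6, is the one to read once more. At 97% of the stretch of the path in which the bonds change, the electronic energy at B3LYP-D3(BJ)/def2-SVP in the gas phase is 0.2 kcal/mol below the minimum at the reactant end of the path, with C7-O6 at 1.50 Å (bond order 0.84). The point at 97% of that stretch is not the path's end: its energy stands 2.1 kcal/mol above the minimum at the product end of the path. In the calculation the step has a reaction energy of -2.3 kcal/mol at B3LYP-D3(BJ)/def2-SVP in the gas phase, in electronic energy, between the minima at the two ends of the path.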